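The bonds made and broken in `CC(=O)O[C:2]1=[CH:7][C@@H:4](C)[N:6]=[N:9][CH2:1]1>>CC(=O)O[C:2](/[CH:7]=[CH:4]\C)=[CH2:1].[N:6]#[N:9]` are C4-N6 and C1-N9, which both break, and no new bond joins atoms that start apart. As drawn, from left to right, this step is a retro-Diels-Alder loss of dinitrogen from a 3,6-dihydropyridazine to a diene. The reactant is a six-membered ring of C2, C7, C4, N6, N9 and C1, drawn with one carbon-carbon double bond, C7-C2, and one nitrogen-nitrogen double bond, N9-N6. C4 is a stereocentre and carries a hydrogen and a methyl group. C2 carries the acetoxy group through its oxygen, C7 carries one hydrogen, and C1 is a methylene between C2 and N9. Breaking both carbon-nitrogen bonds releases N6 and N9 as dinitrogen, where N9-N6 rises to a triple bond. The four ring carbons become an open chain: C7-C2 drops to a single bond, while C4-C7 and C2-C1 each rise to a double bond. The C4-C7 double bond of the diene is drawn cis, with C2 and the methyl group on the same side. C4 is a stereocentre in the reactant alone. A barrier is counted from the reactant at its lowest located minimum; the level is B3LYP-D3(BJ)/def2-SVP throughout, and the kind of energy is electronic; a solvent model enters by single points alone, on the geometries optimised in the gas phase. The barrier of this step is 13.4 kcal/mol in the gas phase, 14.3 kcal/mol in a conductor-like polarizable continuum model of toluene; the shift with the change of medium is +0.9 kcal/mol. With 345 steps of this class counted, the shift of the barrier has +1.0 kcal/mol as its median and +0.5 kcal/mol to +1.2 kcal/mol as the span of eight in ten; this step, itself counted, lies within that span. For a further step that belongs to this class, the estimate of the barrier in the conductor-like model of toluene is the value in the gas phase plus 1.0 kcal/mol; the margin on that is 0.5 kcal/mol, the span's greatest distance from the median; that margin is on the change of medium alone. Taking this step as the case, 13.4 kcal/mol plus 1.0 kcal/mol is 14.4 kcal/mol; the calculation in the conductor-like model of toluene gives 14.3 kcal/mol; the two lie 0.1 kcal/mol apart, inside the margin; the barrier in the gas phase, left as it is, lies 0.9 kcal/mol from the value computed in the conductor-like model of toluene.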